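`O=c1o[c:5](C(F)(F)F)[cH:7][cH:2][cH:6]1.FC(F)(F)[C:8]#[CH:9]`

Notes on this pair, for later. Same in both reactions: the ring partner `O=c1o[c:5](C(F)(F)F)[cH:7][cH:2][cH:6]1`, six-membered, with the trifluoromethyl group on C5 beside the ring oxygen, and with C6 beside the carbonyl carbon. C5 and C6 are linked through the ring oxygen and the carbonyl carbon on one side, and through C7 and C2 on the other. Same too: the two bonds that form, C6-C8 and C5-C9, both to the two carbons of a triple bond. One of the two reactions as drawn: `O=c1o[c:5](C(F)(F)F)[cH:7][cH:2][cH:6]1.FC(F)(F)[C:8]#[CH:9]>>O=C1O[C@:5]2(C(F)(F)F)[CH:7]=[CH:2][C@H:6]1[C:8](C(F)(F)F)=[CH:9]2`.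

The one change is the group on C8. It is a trifluoromethyl group in `FC(F)(F)[C:8]#[CH:9]` and a hydrogen in `[CH:8]#[CH:9]`. C8 takes on a new bond, C6-C8, so the change sits right on a reacting atom, and C9 carries a hydrogen in both. Open questions: how high is the barrier with each group? Does either new bond get further than the other, and does that differ between members? Where does each reaction end?

For the energies, the level is ωB97M-V/def2-TZVP//B3LYP-D3(BJ)/def2-SVP in the gas phase, the energies are given in electronic energy and a barrier is counted from the separated molecules, unless something else is named. With that settled, going from the hydrogen member to the trifluoromethyl member lowers the barrier in electronic energy above the separated molecules at ωB97M-V/def2-TZVP//B3LYP-D3(BJ)/def2-SVP in the gas phase by 2.0 kcal/mol, from 21.7 kcal/mol to 19.7 kcal/mol.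

Now each transition state. The bond orders are of Wiberg's kind, in the IAO basis, at B3LYP-D3(BJ)/def2-SVP. The bond to ask about is C6-C8, on the carbon with the varied group, taken against C5-C9. In the hydrogen case, C5-C9 and C6-C8 are about equally far along at the transition state of the hydrogen member. Then the other partner: at the transition state of the trifluoromethyl member, C5-C9 and C6-C8 are about equally far along. As for the place on the path, the transition state is early in both members. Setting the two side by side, the two members are about the same in the mean share of their change in bond order that the two forming bonds have made, the share of its change in bond order that C6-C8 has made, the share of its change in bond order that C5-C9 has made and the synchronicity, all at the transition state.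

On to the ends of the paths. In the drawn products `O=C1O[C@:5]2(C(F)(F)F)[CH:7]=[CH:2][C@H:6]1[C:8](C(F)(F)F)=[CH:9]2` and `O=C1O[C@:5]2(C(F)(F)F)[CH:9]=[CH:8][C@H:6]1[CH:2]=[CH:7]2`, C2-C7 rises to a double bond, while C6-C2 and C7-C5 drop to single bonds, and C8-C9 is drawn double. For the whole step, the reaction energy in electronic energy between the separate, relaxed molecules of the two sides at ωB97M-V/def2-TZVP//B3LYP-D3(BJ)/def2-SVP in the gas phase for the hydrogen member, -42.3 kcal/mol, is higher than that for the trifluoromethyl member, -47.4 kcal/mol.

Also worth keeping beside the barrier pair: the barrier in electronic energy above the separated molecules at B3LYP-D3(BJ)/def2-SVP in the gas phase for the hydrogen member, 17.8 kcal/mol, is higher than that for the trifluoromethyl member, 15.1 kcal/mol.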